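In `COC(=O)[C:9]1=[C:5](CC#N)[CH2:1][S:2](=O)(=O)[CH2:4]1` the sulfur S2 carries two oxygens, and its two ring neighbours, C1 and C4, are methylene carbons with two hydrogens each. Next to C1 stands C5, which bears a cyanomethyl group, a methylene carbon with the cyano group on it. Next to C4 stands C9, which bears a methyl ester group, joined to C9 through its carbonyl carbon. C5 and C9 are joined by a double bond. The ring has five atoms: four carbons and one sulfur. The reaction opens this ring by taking the sulfur out of it: C1-S2 breaks and C4-S2 breaks. The sulfur leaves with both of its oxygens as `O=[S:2]=O`, and the four ring carbons remain in the open-chain diene `COC(=O)[C:9]([C:5](CC#N)=[CH2:1])=[CH2:4]`. In that diene C1-C5 rises to a double bond and C9-C4 rises to a double bond, while C5-C9 drops to a single bond. Each of C1 and C4 is now a methylene end, bonded to one carbon and two hydrogens. For this reaction's class there is a card (the numbers of one class's reactions, counted together), made from 32 reactions that we computed ourselves; as drawn, each is a cheletropic loss of sulfur dioxide from a 3-sulfolene to a diene; all of them start from a 3,4-disubstituted 3-sulfolene with a methoxy, methoxycarbonyl, phenyl or trifluoromethyl group on a double-bond carbon of the ring; they have 14 to 20 non-hydrogen atoms in all. Among the card's reactions the group on the other double-bond carbon changes. All energies here are electronic, at ωB97M-V/def2-TZVP//B3LYP-D3(BJ)/def2-SVP in the gas phase, and a barrier is measured from the minimum at the reactant end of the path. The card's median barrier is 33.7 kcal/mol, and eight of ten of its barriers lie between 33.2 kcal/mol and 35.6 kcal/mol. The card's test on itself: each member is left out in turn and given the median of the others; the mean absolute error is 1.3 kcal/mol, and 81% of the estimates lie within two kcal/mol. Without this reaction in the count the card's median, its estimate, is 33.6 kcal/mol. For this reaction the calculation gives a barrier of 34.8 kcal/mol. This barrier lies inside the span in which eight of ten of the card's barriers lie. The estimate stands 1.2 kcal/mol too low, which is about as large as the 1.3 kcal/mol that the card errs by on the mean. The card tells the two breaking bonds by their length: in each of its reactions the shorter one and the longer one; at the saddle point, for the shorter breaking bond (C4-S2 here) the card's middle eight tenths run from 2.09 Å to 2.30 Å, the card's estimate is 2.22 Å, the calculated length 2.26 Å; for the longer breaking bond (C1-S2 here) the card's middle eight tenths run from 2.35 Å to 2.45 Å, the card's estimate is 2.41 Å, the calculated length 2.40 Å.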